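We put the step on the board: `c1ccc(-c2cnc[c:3]([N:4]=[N+:9]=[N-:7])[n:8]2)nc1>>c1ccc(-c2cnc[c:3]3[n:4][n:9][n:7][n:8]23)nc1`. One bond has to be made, N8-N7, and the drawing marks none as broken. N7 is the far end of the chain N4, N9, N7 that hangs on C3, and N8 is the ring nitrogen bonded to C3. Closing N8-N7 ties the end of that chain back to the ring. The product carries a new five-membered ring fused to the old six-membered one. The computed bond orders put two further labels on our board: C3-N4 gains double-bond character, and the order of N9-N7 goes down.

As drawn, from left to right, this step is an azide-tetrazole ring closure.

Now, what do we write down as its barrier? How high is the saddle point? What number do we get as we step from one kind of energy to the next? From which point do we begin the count? And where does the path end up?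

We need a convention before the first number. Unless the sentence names something else, read every energy as electronic energy at ωB97M-V/def2-TZVP on geometries from B3LYP-D3(BJ)/def2-SVP in the gas phase and every barrier as measured from the reactant at its lowest located minimum.

For the climb to the saddle point, the calculation arrives at a barrier of 21.0 kcal/mol above the reactant at its lowest located minimum, in electronic energy at ωB97M-V/def2-TZVP//B3LYP-D3(BJ)/def2-SVP in the gas phase. Now we walk along the kinds of energy, one at a time. Zero-point energy is the vibrational energy that a molecule retains even at absolute zero. Adding that term, we write a barrier of 20.5 kcal/mol above the reactant at its lowest located minimum, in electronic energy with zero-point energy at ωB97M-V/def2-TZVP//B3LYP-D3(BJ)/def2-SVP in the gas phase. Enthalpy is the next entry, with a barrier of 19.9 kcal/mol above the reactant at its lowest located minimum, in enthalpy at ωB97M-V/def2-TZVP//B3LYP-D3(BJ)/def2-SVP in the gas phase. Free energy with every mode harmonic comes out as a barrier of 21.4 kcal/mol above the reactant at its lowest located minimum, in free energy (harmonic, 1 atm) at ωB97M-V/def2-TZVP//B3LYP-D3(BJ)/def2-SVP in the gas phase. Giving the low modes their own treatment, we arrive at a barrier of 21.2 kcal/mol above the reactant at its lowest located minimum, in free energy (low modes after Grimme, 1 atm) at ωB97M-V/def2-TZVP//B3LYP-D3(BJ)/def2-SVP in the gas phase. Then we turn to the standard state, and the harmonic entry becomes a barrier of 21.4 kcal/mol above the reactant at its lowest located minimum, in free energy (harmonic, 1 M) at ωB97M-V/def2-TZVP//B3LYP-D3(BJ)/def2-SVP in the gas phase. The entry with the treated low modes becomes a barrier of 21.2 kcal/mol above the reactant at its lowest located minimum, in free energy (low modes after Grimme, 1 M) at ωB97M-V/def2-TZVP//B3LYP-D3(BJ)/def2-SVP in the gas phase.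

Now the starting point of the count. The reactant is one molecule, and the ring closes within it. Up to here each count has begun at the reactant's lowest minimum. The path has its own end on the reactant side, and that gives us a second place to begin. From there the calculation has a barrier of 21.0 kcal/mol above the minimum at the reactant end of the path, in electronic energy at ωB97M-V/def2-TZVP//B3LYP-D3(BJ)/def2-SVP in the gas phase.

Last, we look at where the step leads. We close on a -0.6 kcal/mol reaction energy between the minima at the two ends of the path, in electronic energy at ωB97M-V/def2-TZVP//B3LYP-D3(BJ)/def2-SVP in the gas phase. The calculation also has a 4.2 kcal/mol reaction energy between the minima at the two ends of the path, in electronic energy at B3LYP-D3(BJ)/def2-SVP in the gas phase.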